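Which bonds change in this step, and what can its barrier tell me about a next step of the same class?

Start with what sits at the reacting atoms in the reaction as drawn, `CC(=O)[N-:1][N+:5](C)=[CH2:8].C1CC1[C:6]#[CH:2]>>CC(=O)[N:1]1[N:5](C)[CH2:8][C:6](C2CC2)=[CH:2]1`.

As drawn, from left to right, this step is a 1,3-dipolar cycloaddition of an azomethine imine to an alkyne.

In `[CH2:8]=[N+:5](C)[N-:1]C(C)=O`, N1 carries a formal negative charge and an acetyl group. Its neighbour N5 carries a formal positive charge and a methyl group, and it is double-bonded to C8, a methylene end with two hydrogens. In `[CH:2]#[C:6]C1CC1`, C6 and C2 are the two ends of the triple bond: C6 bears a cyclopropyl group and C2 bears one hydrogen.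

Two bonds form: C8-C6 joins the methylene end to the alkyne carbon with the cyclopropyl group, and N1-C2 joins the nitrogen with the acetyl group to the terminal alkyne carbon. C8-N5 drops to a single bond, and C6-C2 drops to a double bond. The product `CC(=O)N1C=C(C2CC2)CN1C` has a new five-membered ring of two nitrogens and three carbons, with formal charges gone and a ring double bond that carries the cyclopropyl group at one end and a hydrogen at the other.

On geometries from B3LYP-D3(BJ)/def2-SVP throughout: electronic energies in the gas phase, with barriers from the separated molecules. From B3LYP-D3(BJ)/def2-SVP to B3LYP-D3(BJ)/def2-TZVP this step's barrier goes from 9.3 kcal/mol to 12.7 kcal/mol: by +3.4 kcal/mol. Computed alike, 392 steps of its class show a median move of +4.2 kcal/mol; eight of ten are found in the span from +3.2 kcal/mol to +5.2 kcal/mol: this step lies inside that span. On a next step computed alike the B3LYP-D3(BJ)/def2-SVP barrier and the class's median together estimate the barrier that B3LYP-D3(BJ)/def2-TZVP would give, allowance 1.0 kcal/mol: it held in eight of ten or more of these steps. Left as they are, this step's two barriers are 3.4 kcal/mol apart; the sum with the median is 13.5 kcal/mol, 0.8 kcal/mol the distance left: within the allowance. This step belongs to the 392 steps counted.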